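A: Which bonds form and break in this cobalt hydride alkene complex, `[CoH:1]<-1(<-[CH2:3]=[CH:2]1C/N=C/N1CCC(C(c2ccccc2)c2ccccc2)CC1)(<-[C-]#[O+])(<-[C-]#[O+])<-[P:5](C)(C)c1ccccc1>>[Co:1]([C@H:2]([CH3:3])C/N=C/N1CCC(C(c2ccccc2)c2ccccc2)CC1)(<-[P:5](C)(C)c1ccccc1)(<-[C-]#[O+])<-[C-]#[O+]`?

B: C3-H1 forms while Co1-H1 and Co1-C3 turn into an agostic contact.

A: What kind of step is it?

B: The step is a hydride shift from cobalt to the end carbon of a bound alkene.

A: What sits on the metal?

B: In the starting complex Co1 carries dimethylphenylphosphine and two carbon monoxide ligands. Cobalt also holds the hydride H1 and the alkene C2-C3, and C2 carries a chain that ends in an amidine on a piperidine with a diphenylmethyl group. The source of the energies and coordinates is a neural network potential named OrbMol v2; OrbMol v2 aims to copy ωB97M-V/def2-TZVPD, and a small network trained at this level on similar steps corrected geometries and energies alike. All three points were treated as singlets.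

A: The forecaster had the drawing, the kind of step, the method and a note on the starting form, but no number. The forecaster reasoned that the alkene lay across the bond from cobalt to H1 and had to turn about its axis to the metal, giving up back-donation that the carbonyls already shared. It judged that this turning made up a large part of the barrier. It reasoned that the phosphine, a strong donor opposite H1, weakened and polarised the bond from cobalt to the hydride, while the carbonyls kept the metal poor enough in electrons to accept the alkyl. It expected H1 to reach C3 as C2 bonded to the metal, giving a secondary alkyl, with the long tail remote and the amidine adding only faint dispersion contacts. It judged hydrogen an easy migrant, its spherical orbital bonding in any direction, and expected a hydrogen on C3 to lean toward the vacated site in the product. It concluded that the saddle point lay fairly early and low, with the bond to cobalt only slightly stretched and the new bond to C3 still long.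

B: Barriers are counted from the first minimum, as gas-phase electronic energy. The step climbs over a 9.3 kcal/mol barrier. One initial conformer underlies the barrier. On the barrier the forecaster gave 11.5 kcal/mol, which is 2.2 kcal/mol too high. The end minus the start is 0.8 kcal/mol, too little to call one the lower.

A: What do the moving atoms do?

B: At the transition state C3-H1 is 1.65 Å, at the end 1.16 Å. The guess of 1.72 Å for C3-H1 in the transition state turned out 0.07 Å too long. Co1-H1 is 1.49 Å at the saddle, against 1.46 Å at the start and 1.76 Å at the end. The guess of 1.50 Å for Co1-H1 at the saddle turned out 0.01 Å too long. Co1-C3 passes from 2.07 Å at the start to 2.10 Å at the saddle point and to 2.21 Å at the end. At the saddle point Co1-C2 is 2.06 Å, at the end 1.96 Å.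

A: How does the alkene sit?

B: The alkene starts turned across the bond from Co1 to H1 and has not fully lined up at the saddle point. C2-C3 goes from 1.39 Å through 1.40 Å at the saddle point to 1.50 Å. The angle C2-Co1-H1 is 87° at the saddle point. The angle Co1-H1-C3 is 84° at the transition state.

A: What of the phosphine?

B: On Co1, P5 starts opposite H1, and at the end it stands beside H1. Co1-P5 is 2.17 Å in the transition state, against 2.22 Å at the start and 2.18 Å at the end.

A: What does cobalt still hold in the product?

B: It is not drawn, but at the end H1 and C3 are still held by Co1, an agostic contact.

A: Zero-point energy is not part of the electronic energies, and a hydrogen moves in this step. One arrangement of the ligands was computed. No other reactive group of the molecule was tried.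

B: Only this step of the cycle was computed. The drawing fixed which carbon ends on cobalt, and the calculation did not choose it.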